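`O=[C:8]1[C@@H:4]2C[C@@H](Cc3ccccc3)[C@@H:3]([CH:5]=[CH:2]2)[O:9]1`

A: Start with what sits on the reacting atoms. C8 is a carbonyl carbon, bonded to C4 and to the ring oxygen O9. O9 is bonded to C3, so C8 and O9 form a bridge between C4 and C3. C3 stands next to the ring carbon that carries the benzyl group, and C4 stands next to a ring methylene. C2 and C5 share the double bond between them. The step as drawn: `O=[C:8]1[C@@H:4]2C[C@@H](Cc3ccccc3)[C@@H:3]([CH:5]=[CH:2]2)[O:9]1>>O=[C:8]=[O:9].c1ccc(C[C@@H]2C[CH:4]=[CH:2][CH:5]=[CH:3]2)cc1`

B: What changes?

A: As drawn, from left to right, this step is a retro-Diels-Alder loss of carbon dioxide from the bicyclic adduct of a 2-pyrone and an alkene. C3-O9 and C4-C8 break. O9-C8 rises to a double bond, C4-C2 and C5-C3 rise to double bonds, and C2-C5 drops to a single bond.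

B: What would one expect from these structures alone?

A: The forecaster expected a single transition state with no intermediate. On the sequence, it reasoned that stretching C3-O9 would put positive charge on C3 that the C2-C5 double bond could delocalize. It reasoned that negative charge on O9 would be stabilized by the carbonyl on C8. Stretching C4-C8 first would place charge on a carbon next to a carbonyl, with much poorer stabilization. So the forecaster expected C3-O9 to change before C4-C8.

B: And the position of the transition state, and its height?

A: Two strong bonds would both have to stretch substantially before the diene could form, so the forecaster expected a central transition state. The forecaster judged that such lactones should need heating to lose carbon dioxide, and it guessed a barrier from that.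

B: Then to the calculation. What are its terms?

A: The setting, unless another is named: electronic energy, B3LYP-D3(BJ)/def2-SVP, the gas phase, with a barrier measured from the minimum at the reactant end of the path. Bond orders are Wiberg bond orders in the IAO basis and charges are IAO charges.

B: How many stages does the path have?

A: The blind forecast that the path would run in one stage holds: the path has a single stage.

B: Where does the transition state lie?

A: The transition state is reached at 52% of the stretch of the path in which the bonds change. The blind forecast that the transition state would be central holds: the two breaking bonds have made 53% of their change in bond order at the transition state, on average: by that measure (under 40% early, over 60% late) it is central; where it lies on the way, in per cent of the stretch, is another measure. Take C4-C8 and C3-O9: once 51% of the stretch of the path in which the bonds change lies behind, the electronic energy at B3LYP-D3(BJ)/def2-SVP in the gas phase has come to 31.3 kcal/mol above the minimum at the reactant end of the path; C4-C8 measures 1.75 Å (bond order 0.63), C3-O9 measures 2.20 Å (0.28).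

B: How high is the climb?

A: The climb comes out as a barrier of 38.1 kcal/mol in electronic energy above the minimum at the reactant end of the path at ωB97M-V/def2-TZVP//B3LYP-D3(BJ)/def2-SVP in the gas phase, and as a barrier of 31.3 kcal/mol in electronic energy above the minimum at the reactant end of the path at B3LYP-D3(BJ)/def2-SVP in the gas phase. The blind forecast of 31.0 kcal/mol for the barrier in electronic energy above the minimum at the reactant end of the path at B3LYP-D3(BJ)/def2-SVP in the gas phase lies 0.3 kcal/mol under the calculated value and counts as a hit.

B: Do the two breaking bonds change together or one after the other?

A: The blind forecast that C3-O9 would change before C4-C8 along the path holds: along the path C3-O9 changes before C4-C8. C3-O9 reaches half of its change at 38% of the stretch of the path in which the bonds change, and C4-C8 reaches half of its change at 61% of that stretch.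

B: What of C4-C8 and C3-O9 further along?

A: Once 95% of the stretch of the path in which the bonds change lies behind, the electronic energy at B3LYP-D3(BJ)/def2-SVP in the gas phase has come to 12.8 kcal/mol above the minimum at the reactant end of the path; C4-C8 measures 2.33 Å (bond order 0.10), C3-O9 measures 2.49 Å (0.02). The path goes on beyond the point at 95% of that stretch: the energy there is still 20.8 kcal/mol above the minimum at the product end of the path. The calculation gives a reaction energy of -8.0 kcal/mol in electronic energy between the minima at the two ends of the path at B3LYP-D3(BJ)/def2-SVP in the gas phase.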